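The question is how high the barrier of this step stands, and which numbers the word barrier can stand for. The step as drawn is `CC(=O)N[c:8]1[c:1]([O:13][CH2:5][CH:2]=[CH2:9])[cH:4][cH:7][cH:10][cH:3]1>>CC(=O)N[C@:8]1([CH2:9][CH:2]=[CH2:5])[C:1](=[O:13])[CH:4]=[CH:7][CH:10]=[CH:3]1`. In the reactant the ring carbon C1 bears the ether oxygen O13, and O13 bears the allyl chain through its methylene end C5. The ring carbon C8 next to C1 bears the acetamido group through its nitrogen, and the other end of the allyl chain is the methylene C9. As drawn, from left to right, this step is a Claisen-type [3,3]-sigmatropic rearrangement of an allyl vinyl or allyl aryl ether, sulfide or amine.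

C8-C9 forms and O13-C5 breaks in the same step. C1-O13 rises to a double bond, C5-C2 rises to a double bond, and C2-C9 drops to a single bond. The product keeps a ring of six carbons. C8 now holds both the allyl chain and the amide nitrogen. At the transition state six of the labelled atoms form a ring, and its shape is a boat.

The forecaster reasoned that the product would give up the benzene ring and the conjugation of the amide nitrogen with it. It argued that the new carbonyl and the new carbon-carbon bond would repay this only in part, so the step should end uphill. The forecaster thought the ring would already be disrupted at the transition state and the carbon-oxygen bond would be hard to break. It judged that the acetamido group on C8 would push the barrier up. It reasoned that the boat would cost extra against a chair.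

For the values that follow, energies are given in electronic energy at ωB97M-V/def2-TZVP//B3LYP-D3(BJ)/def2-SVP in the gas phase and a barrier is counted from the reactant at its lowest located minimum, unless something else is named. The calculation gives a 41.5 kcal/mol barrier above the reactant at its lowest located minimum, in electronic energy at ωB97M-V/def2-TZVP//B3LYP-D3(BJ)/def2-SVP in the gas phase for the saddle point. The blind forecast of 38.0 kcal/mol for the barrier in electronic energy above the reactant at its lowest located minimum at ωB97M-V/def2-TZVP//B3LYP-D3(BJ)/def2-SVP in the gas phase proved 3.5 kcal/mol too low.

Zero-point energy is the vibrational energy that a molecule keeps even at its lowest vibrational level. Including it, the step shows a 39.3 kcal/mol barrier above the reactant at its lowest located minimum, in electronic energy with zero-point energy at ωB97M-V/def2-TZVP//B3LYP-D3(BJ)/def2-SVP in the gas phase. Enthalpy comes next, with a 39.2 kcal/mol barrier above the reactant at its lowest located minimum, in enthalpy at ωB97M-V/def2-TZVP//B3LYP-D3(BJ)/def2-SVP in the gas phase. Free energy in the harmonic treatment brings a 40.7 kcal/mol barrier above the reactant at its lowest located minimum, in free energy (harmonic, 1 atm) at ωB97M-V/def2-TZVP//B3LYP-D3(BJ)/def2-SVP in the gas phase. With the low modes treated separately, free energy stands at a 40.0 kcal/mol barrier above the reactant at its lowest located minimum, in free energy (low modes after Grimme, 1 atm) at ωB97M-V/def2-TZVP//B3LYP-D3(BJ)/def2-SVP in the gas phase. Changing the standard state gives a 40.7 kcal/mol barrier above the reactant at its lowest located minimum, in free energy (harmonic, 1 M) at ωB97M-V/def2-TZVP//B3LYP-D3(BJ)/def2-SVP in the gas phase for the harmonic treatment. For the low modes it gives a 40.0 kcal/mol barrier above the reactant at its lowest located minimum, in free energy (low modes after Grimme, 1 M) at ωB97M-V/def2-TZVP//B3LYP-D3(BJ)/def2-SVP in the gas phase.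

The zero is the remaining question, since a count can start from the minimum at the reactant end of the path. That start gives a 39.4 kcal/mol barrier above the minimum at the reactant end of the path, in electronic energy at ωB97M-V/def2-TZVP//B3LYP-D3(BJ)/def2-SVP in the gas phase.

Where the step leads comes last. The path ends with an 8.0 kcal/mol reaction energy between the minima at the two ends of the path, in electronic energy at ωB97M-V/def2-TZVP//B3LYP-D3(BJ)/def2-SVP in the gas phase. The step has a 10.1 kcal/mol reaction energy between the reactant and the product, each at its lowest located minimum, in electronic energy at ωB97M-V/def2-TZVP//B3LYP-D3(BJ)/def2-SVP in the gas phase. The path also shows an 11.1 kcal/mol reaction energy between the minima at the two ends of the path, in electronic energy at B3LYP-D3(BJ)/def2-SVP in the gas phase. The blind forecast of 9.0 kcal/mol for the reaction energy in electronic energy between the reactant and the product, each at its lowest located minimum at ωB97M-V/def2-TZVP//B3LYP-D3(BJ)/def2-SVP in the gas phase proved 1.1 kcal/mol too low, which counts as a hit.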